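What does "the barrier" mean for the step `CCO[C:4]1=[C:7](C(=O)OC)[C@@H:1]2O[C@H:3]1[CH:6]=[CH:5]2>>CCO[c:4]1[c:7](C(=O)OC)[cH:1]o[cH:3]1.[CH:5]#[CH:6]`, and how high is it?

Two bonds have to break, C1-C5 and C3-C6, and no new bond forms. Both belong to the six-membered carbon ring made up of C1, C7, C4, C3, C6 and C5. The oxygen bridge between C1 and C3 stays in place and becomes the ring oxygen of the five-membered product. C5 and C6 leave as the alkyne, and C6-C5 rises to a triple bond. In the ring that remains, C1-C7 rises to a double bond, C4-C3 rises to a double bond, and C7-C4 drops to a single bond. The ethoxy group stays on C4 and the ester group stays on C7.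

The step drawn here, read from left to right, is a retro-Diels-Alder loss of an alkyne from a 7-oxanorbornadiene to a furan.

Three questions are open. How high does the saddle point stand above the reactant? In which kind of energy, and from which zero, is that height counted? And how far does the number move when the same geometries go to another level of theory?

Unless something else is named, an energy here is an electronic energy at ωB97M-V/def2-TZVP on geometries from B3LYP-D3(BJ)/def2-SVP in the gas phase, and a barrier is counted from the reactant at its lowest located minimum.

For this saddle point the calculation gives a 47.2 kcal/mol barrier in electronic energy above the reactant at its lowest located minimum at ωB97M-V/def2-TZVP//B3LYP-D3(BJ)/def2-SVP in the gas phase.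

Now keep the geometries and change the level: the barrier in electronic energy above the reactant at its lowest located minimum in the gas phase, always with the saddle point and the minima on both sides as optimised at B3LYP-D3(BJ)/def2-SVP, comes to 42.3 kcal/mol at B3LYP-D3(BJ)/def2-SVP, 43.9 kcal/mol at M06-2X/6-311+G(d,p), 46.5 kcal/mol at M06-2X/6-31G(d) and 47.2 kcal/mol at ωB97M-V/def2-TZVP.

Taking the level of the geometries as the reference, going from B3LYP-D3(BJ)/def2-SVP to M06-2X/6-311+G(d,p)//B3LYP-D3(BJ)/def2-SVP, in electronic energy in the gas phase, raises the barrier, counted from the reactant at its lowest located minimum, by 1.6 kcal/mol.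

Likewise, going from B3LYP-D3(BJ)/def2-SVP to M06-2X/6-31G(d)//B3LYP-D3(BJ)/def2-SVP, in electronic energy in the gas phase, raises the barrier, counted from the reactant at its lowest located minimum, by 4.2 kcal/mol.

Last comes the place where the step leads, the furan and the alkyne.

The step carries a 20.7 kcal/mol reaction energy in electronic energy between the minima at the two ends of the path at B3LYP-D3(BJ)/def2-SVP in the gas phase.

The path shows a 23.1 kcal/mol reaction energy in electronic energy between the minima at the two ends of the path at ωB97M-V/def2-TZVP//B3LYP-D3(BJ)/def2-SVP in the gas phase.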